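Student: How near can somebody come to the transition state of this rearrangement with only the drawn structures to go on?

Let us begin with what the forecaster had. It saw the reactant `CCC/[CH:4]=[CH:7]/[O:9][CH2:1][CH:8]=[CH2:2]`, the product `CCC[C@@H:4]([CH2:2][CH:8]=[CH2:1])[CH:7]=[O:9]`, the bonds that change, and the method that was going to be used. It saw no energy, no length and no bond order from the calculation.

Read the structures yourself for a moment. O9 links a vinyl part, C4 and C7, to an allyl part, C1, C8 and C2. On the way to the aldehyde C4-C2 forms and O9-C1 breaks. C7-O9 rises to a double bond and so does C1-C8. C4-C7 drops to a single bond, and C8-C2 does likewise. The reacting atoms form a ring of six atoms at the transition state, and its shape is a chair.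

Now the reasoning. The forecaster reasoned that a carbonyl group is bought at the price of a carbon-carbon double bond, so the step should release energy. A transition state before the midpoint was therefore expected, and the forecaster judged it early. It thought that the carbon-oxygen bond would be stretched past its normal length while the new carbon-carbon contact would still be long. For the barrier, the forecaster assumed an unactivated aliphatic case. It expected the alkyl group on C4 to add something to the barrier, and it expected the fixing of the flexible chain into the chair to add some more.

Then the geometry of the optimised saddle point. The new bond comes with a C4-C2 distance of 2.35 Å at the transition state, against a C4-C2 distance of 1.55 Å at the product end of the path. The blind forecast of 2.25 Å for C4-C2 at the transition state is 0.10 Å shorter than the calculated value and counts as a hit. The other bond starts from an O9-C1 distance of 1.42 Å at the reactant end of the path, and the saddle point has an O9-C1 distance of 1.92 Å at the transition state. On this length, the forecast of 1.90 Å for O9-C1 is 0.02 Å shorter than the calculated value and counts as a hit.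

For the energy a convention is needed: what follows is free energy (low modes after Grimme, 1 atm) at ωB97M-V/def2-TZVP on geometries from B3LYP-D3(BJ)/def2-SVP in the gas phase wherever nothing else is named, with each barrier counted from the minimum at the reactant end of the path. The calculation finds a -16.9 kcal/mol reaction energy in free energy (low modes after Grimme, 1 atm) between the minima at the two ends of the path at ωB97M-V/def2-TZVP//B3LYP-D3(BJ)/def2-SVP in the gas phase. The climb comes out as a barrier of 30.7 kcal/mol in free energy (low modes after Grimme, 1 atm) above the minimum at the reactant end of the path at ωB97M-V/def2-TZVP//B3LYP-D3(BJ)/def2-SVP in the gas phase. As for its height, the blind forecast of 30.0 kcal/mol for the barrier in free energy (low modes after Grimme, 1 atm) above the minimum at the reactant end of the path at ωB97M-V/def2-TZVP//B3LYP-D3(BJ)/def2-SVP in the gas phase lies 0.7 kcal/mol under the calculated value and counts as a hit.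

What remains is the place of the saddle point on the path, and that is read from bond orders. A word on terms: by bond order is meant the Wiberg bond order in the IAO basis, by charge the IAO charge, at B3LYP-D3(BJ)/def2-SVP. In these terms C4-C2 stands at 31% of its change in bond order at the transition state, and O9-C1 stands at 53% of its change in bond order. The mean is also at hand: on average the two forming and breaking bonds stand at 42% of their change in bond order. Concerning the position, the blind forecast that the transition state would be early does not hold: the transition state is central.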